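The problem: the five-membered ring of `COc1cnc[nH]1` contracts to the three-membered ring of `[H]/N=C(\OC)[C@@H]1C=N1`, written with labels as `CO[c:8]1[cH:3][n:1][cH:4][nH:5]1>>[H]/[N:5]=[C:8](\OC)[C@H:3]1[N:1]=[CH:4]1`. How high is the barrier of this step, and where along the path does the transition state lie? As to the convention, energies are given in electronic energy at ωB97M-V/def2-TZVP//B3LYP-D3(BJ)/def2-SVP in the gas phase, unless something else is named, and a barrier is counted from the minimum at the reactant end of the path.

Start with the drawn structures. In the reactant C4 is bonded to both nitrogens, N1 and N5, and C3 is bonded to N1 and to C8, the carbon that carries the methoxy group. In the product C3, N1 and C4 make up the small ring, and N5 keeps its hydrogen and stays bonded to C8 alone. So C3-C4 forms and C4-N5 breaks. A solver has to settle what the climb costs and what the two bonds look like at the top.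

The forecaster reasoned that the stabilisation of the starting ring would be spent and that a small ring would have to be paid for as well. It thought that the methoxy group would help only slightly, by donating into the developing imine. The forecaster concluded that the step would be costly and that its transition state would be late. It reasoned that C3 and C4 would then stand somewhat beyond a normal single bond. The breaking bond was expected to be stretched past its midpoint.

For the climb the calculation finds a barrier in electronic energy above the minimum at the reactant end of the path at ωB97M-V/def2-TZVP//B3LYP-D3(BJ)/def2-SVP in the gas phase that comes to 96.2 kcal/mol. The blind forecast of 68.0 kcal/mol for the barrier in electronic energy above the minimum at the reactant end of the path at ωB97M-V/def2-TZVP//B3LYP-D3(BJ)/def2-SVP in the gas phase lies 28.2 kcal/mol under the calculated value.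

Next comes the geometry at the top, where the optimised structure has C3-C4 at 1.73 Å and C4-N5 at 1.60 Å at the transition state. On the forming bond, the forecast of 1.85 Å for C3-C4 is 0.12 Å longer than the calculated value and counts as a hit. The forecast of 2.05 Å for C4-N5 is 0.45 Å longer than the calculated value.

How far have the bonds changed there? A word on terms: by bond order is meant the Wiberg bond order in the IAO basis, by charge the IAO charge, at B3LYP-D3(BJ)/def2-SVP. Counted that way, the two forming and breaking bonds have made 44% of their change in bond order on average at the transition state. As for the position, the transition state is central, and the path has a single stage.

In short: a barrier of 96.2 kcal/mol in electronic energy above the minimum at the reactant end of the path at ωB97M-V/def2-TZVP//B3LYP-D3(BJ)/def2-SVP in the gas phase; a central transition state.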